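Where along its path does the saddle point of the step drawn here lie, and how does that place stand among the steps of its class? The answer starts at the reactant end of the path, where every bond is still as drawn in `COC/[CH:8]=[CH:3]/[CH2:7][SiH2:6]C`. The step as a whole is `COC/[CH:8]=[CH:3]/[CH2:7][SiH2:6]C>>COC[C@H:8]([CH:3]=[CH2:7])[SiH2:6]C`. The step drawn here, read from left to right, is a 1,3-silyl shift of an allylsilane.

In the reactant, Si6 is a silicon atom that carries a methyl group and two hydrogens, and its fourth bond goes to C7. C7 is a methylene carbon, joined to Si6 on one side and to C3 on the other. C3 carries one hydrogen and stands in the middle of the three-carbon unit C7, C3, C8. C3 and C8 share the double bond of the reactant. C8 carries one hydrogen and a methoxymethyl group, in which a methylene carbon links C8 to the ether oxygen, and that oxygen carries a methyl group. Silicon thus stands on one end of the three-carbon unit and the methoxymethyl group on the other.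

The account of the step reads from the drawn structures. Si6-C8 forms and Si6-C7 breaks, so one bond forms, one bond breaks, and silicon passes from one end of the three-carbon unit to the other. In the same step, C3-C8 drops to a single bond and C7-C3 rises to a double bond. The methyl group and the two hydrogens stay on Si6, and the methoxymethyl group stays on C8. The product is `[CH2:7]=[CH:3][C@@H:8](COC)[SiH2:6]C`. In it, C7 and C3 form a vinyl group, with C7 as its terminal methylene carbon. C8 is now a saturated carbon with four different groups: its hydrogen, the methoxymethyl group, the vinyl group and the silyl group around Si6. That makes C8 a stereocentre, drawn with one configuration, and the reactant has no stereocentre.

How far a bond has come means the share that it has made of its change in Wiberg bond order between the path's two ends; energies are electronic, at B3LYP-D3(BJ)/def2-SVP, in the gas phase, counted from the minimum at the reactant end of the path. 52.0 kcal/mol up to the saddle point, +3.7 kcal/mol from end to end of the path. At the saddle point Si6-C8 measures 2.33 Å (bond order 0.24) and Si6-C7 measures 2.36 Å (bond order 0.25). At the saddle point the two forming and breaking bonds have come 50% of their way on the mean; its class, 181 steps computed alike, has a median of 51%, with eight of ten from 49% to 53%: this step lies at the lower edge of that span, within a point of its end. Of these steps the half with a reaction energy of +4.2 kcal/mol or under has its saddle points at a median of 51%, the other half at 53%: in this class the bonds have come less far at the saddle points of the less uphill steps; this step is of the less uphill half. Its class beside two others computed alike, in the order of their median reaction energies; each gives that median and the median of how far the bonds have come at the saddle points: 76 steps of the kind a diimide reduction of an alkyne: -89.2 kcal/mol, 16%; 511 steps of the kind a 1,3-dipolar cycloaddition of a sulfine (a thiocarbonyl oxide) to an alkene: -32.1 kcal/mol, 37%; this step's own class, 181 steps: +4.2 kcal/mol, 51%. In 0 of every 100 steps of this step's class the bond that stands in Si6-C8's place is further along at the saddle point than the one in Si6-C7's, in 98 the other way round; in 2 the two are level or no call can be made; in this step Si6-C7 is the further along. On a next step of this step's class allow for 2 points to either side of the class's median: eight of ten or more of its steps lie within that; less far the less uphill that next step is. At the more reliable ωB97M-V/def2-TZVP the median reaction energy for the 1,3-dipolar cycloaddition of a sulfine to an alkene would be about -28 kcal/mol in place of -32.1 kcal/mol.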